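Student: What does a reader who sees only the drawn structures make of this fragmentation, and how high and how far along does the saddle point come out?

Tutor: On seeing the structures, the forecaster pictured a ring of six reacting atoms in which a hydrogen is handed from nitrogen to carbon while two carbon-carbon bonds open. Here is the step with its labels: `C[CH2:8][CH2:9][C:4](N)(O)[C:3](C)(O)[NH2:2]>>N[C:4](O)=[CH2:9].[H]/[N:2]=[C:3](/C)O.C[CH3:8]`. Reading the drawing myself, the ring is made of H2, N2, C3, C4, C9 and C8. Between the reactant and the products C8-H2 forms, N2-H2 breaks, C4-C3 breaks and C9-C8 breaks. C3-N2 rises to a double bond, and C4-C9 rises to a double bond. The reactant `CCCC(N)(O)C(C)(N)O` gives three molecules: `C=C(N)O`, `[H]/N=C(/C)O` and `CC`.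

Now the forecaster's reasoning. The forecaster reasoned that the hydroxyl and amino groups on the two central carbons would donate their lone pairs as the central bond lengthens. It reasoned that this push should make that cleavage cheaper than in a bare hydrocarbon. The forecaster argued that two carbon-carbon bonds would have to be paid for against one new bond to hydrogen and two pi bonds, so it expected a barrier of the kind it associated with retro-ene fragmentations that cleave carbon-carbon bonds. For the geometry, the forecaster expected the hydrogen to be shared between nitrogen and carbon, with the nitrogen-hydrogen bond stretched accordingly. It expected the central carbon-carbon bond to be elongated as well. The forecaster concluded that the transition state would be central.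

Next, what the calculation gives, geometry before energy. The saddle point shows 1.87 Å for C8-H2 and 1.05 Å for N2-H2 and 2.50 Å for C4-C3 and 2.35 Å for C9-C8 at the transition state. A word on definitions: bond orders are Wiberg bond orders in the IAO basis and charges are IAO charges, at B3LYP-D3(BJ)/def2-SVP on the data set's geometries. For the two carbon-carbon bonds the calculation gives C4-C3 with a bond order of 0.22 at the transition state and C9-C8 with a bond order of 0.42. For the two bonds to the hydrogen it gives N2-H2 with a bond order of 0.77 and C8-H2 with a bond order of 0.12. On how far the carbon-carbon bonds have changed: C4-C3 has made 76% of its change in bond order, and C9-C8 has made 59% of its change in bond order. On the hydrogen's two bonds: N2-H2 has made 15% of its change in bond order, and C8-H2 has made 12% of its change in bond order. Setting the central bond beside the nitrogen-hydrogen bond: C4-C3 is further along than N2-H2 at the transition state. Over the four bonds: on average the four forming and breaking bonds stand at 41% of their change in bond order at the transition state. The two bonds that take on double-bond character appear as C3-N2 with a bond order of 1.30 and C4-C9 with a bond order of 1.46. The charges at the hydrogen and its receiving carbon are H2 with a charge of 0.26 e and C8 with a charge of -0.45 e.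

Now the energies need a convention: the level is B3LYP-D3/TZVP in the gas phase and the energies are given in electronic energy, unless something else is named; a barrier is counted from the reactant as the data set optimised it on its own. Bond orders and charges are ours, at B3LYP-D3(BJ)/def2-SVP on the geometries of the RGD1 data set; the energies are that set's own, at B3LYP-D3/TZVP; the set assigned the saddle point to this reaction with a trained classifier, and it reports no path followed from it at a DFT level. The calculation gives a barrier in electronic energy at B3LYP-D3/TZVP in the gas phase (above the reactant as the data set optimised it on its own) that comes to 101.6 kcal/mol. Between the two sides it gives a reaction energy of 26.0 kcal/mol in electronic energy at B3LYP-D3/TZVP in the gas phase (between the molecules of the two sides, each as the data set optimised it on its own). For the way back it gives a reverse barrier of 75.7 kcal/mol in electronic energy at B3LYP-D3/TZVP in the gas phase (above the separate products, each as the data set optimised it on its own).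

That leaves the verdicts, item by item. On the barrier: the blind forecast of 55.0 kcal/mol for the barrier in electronic energy at B3LYP-D3/TZVP in the gas phase (above the reactant as the data set optimised it on its own) lies 46.6 kcal/mol under the calculated value. On the nitrogen-hydrogen bond: the blind forecast of 1.30 Å for N2-H2 at the transition state is 0.25 Å longer than the calculated value. On the central carbon-carbon bond: the forecast of 2.20 Å for C4-C3 is 0.30 Å shorter than the calculated value. On the position of the saddle point: the blind forecast that the transition state would be central holds: the transition state is central.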